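The forecaster thought this step would ask a great deal of a single transition state. I begin with who is who. Partner A is `C[NH:2][CH2:3][C:7](=[O:8])O`, which bears N2, C3, C7 and O8, and partner B is `C[OH:4]`, which bears O4 and H4. Now I read the changes off the drawing. C3-N2 breaks and C7-N2 forms. C3-O4 forms. O4-H4 breaks and O8-H4 forms. C7-O8 drops to a single bond. I count three bonds that form and two that break, and the reacting atoms form a ring of six atoms at the transition state. That is my list, and I commit to it.

Next I follow the forecaster's line. It reasoned that the step would amount to a shift of an amino group from one carbon to its neighbour. That shift would be coupled to a substitution at C3 and a proton relay onto O8. The forecaster argued that amino groups would be poor migrators in a neutral closed-shell rearrangement. A bridging nitrogen should leave carbon short of electrons. The pi system at C7 would have to be disrupted at the same time. O4 should be a weak nucleophile toward a saturated carbon. The cyclic proton relay should add a further geometric constraint. The forecaster judged that nothing in the structures would compensate. The forecaster expected a barrier well above that of ordinary concerted additions. At the saddle point the forecaster pictured N2 roughly bridging C3 and C7. Both distances to nitrogen should be long and close to each other, with C3-N2 somewhat stretched and C7-N2 a little shorter. Balanced forming and breaking should place the transition state centrally between reactant and product.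

Now I want the energy. Unless something else is named, an energy here is an electronic energy at M06-2X/def2-TZVP on geometries from B3LYP-D3(BJ)/def2-SVP in the gas phase, and a barrier is counted from the separated molecules. I start with what it costs to distort the partners. The 84.2 kcal/mol of electronic energy to distort partner A, the 3.0 kcal/mol of electronic energy to distort partner B and the electronic interaction energy of -32.6 kcal/mol between them add up to the barrier of 54.6 kcal/mol in electronic energy above the separated molecules at B3LYP-D3(BJ)/def2-SVP in the gas phase. The electronic distortion energy of partner B at B3LYP-D3(BJ)/def2-SVP in the gas phase, 3.0 kcal/mol, is smaller than that of partner A, 84.2 kcal/mol. For the climb I settle on a barrier in electronic energy above the separated molecules at M06-2X/def2-TZVP//B3LYP-D3(BJ)/def2-SVP in the gas phase that comes to 61.1 kcal/mol. The blind forecast of 72.0 kcal/mol for the barrier in electronic energy above the separated molecules at M06-2X/def2-TZVP//B3LYP-D3(BJ)/def2-SVP in the gas phase lies 10.9 kcal/mol over the calculated value.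

Now I go to the geometry, and to the nitrogen's new carbon. Against a C7-N2 distance of 1.44 Å at the product end of the path, the optimised structure has a C7-N2 distance of 1.52 Å at the transition state. The forecast of 1.85 Å for C7-N2 is 0.33 Å longer than the calculated value. I move to the bond that breaks. It starts from a C3-N2 distance of 1.44 Å at the reactant end of the path and stands at a C3-N2 distance of 2.00 Å at the transition state. For this distance, the forecast of 2.05 Å for C3-N2 is 0.05 Å longer than the calculated value and counts as a hit.

I turn to the electrons. Bond orders are Wiberg bond orders in the IAO basis and charges are IAO charges, at B3LYP-D3(BJ)/def2-SVP. I look at charge before anything else. Partner A has taken up 0.10 e of charge at the transition state, and partner B has given up 0.10 e of charge at the transition state. O8 carries -0.46 e on O8 at the reactant end of the path, and then -0.67 e on O8 at the transition state.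

How far has each bond come? I take them one at a time. C7-N2 stands at 78% of its change in bond order. C3-N2 stands at 59% of its change in bond order. C3-O4 stands at 35% of its change in bond order. The proton is next. O4-H4 stands at 18% of its change in bond order, and O8-H4 stands at 17% of its change in bond order. I need one overall figure. The several forming and breaking bonds have made 42% of their change in bond order on average, with a synchronicity of 0.67 at the transition state. I am ready to place the saddle point on the path. The blind forecast that the transition state would be central holds: the saddle point is central.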